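In the step `C/[CH:7]=[N+:8](/C)[O-:5].C[C:3](C)=[CH:2]C(F)F>>C[C@H:7]1[N:8](C)[O:5][C@@H:2](C(F)F)[C:3]1(C)C`, C7 of the nitrone carries a methyl group and a hydrogen, N8 carries a methyl group, and O5 stands bare at the end of the dipole. On the alkene, C3 bears two methyl groups, while C2 bears a hydrogen and the difluoromethyl group. As drawn, from left to right, this step is a 1,3-dipolar cycloaddition of a nitrone to an alkene. The bonds C7-C3 and O5-C2 form, and the product holds a five-membered ring of C7, N8, O5, C2 and C3. In the same step, C3-C2 drops to a single bond and C7-N8 drops to a single bond, and the formal charges on N8 and O5 are gone from the drawn product.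

How high should the climb be? The forecaster reasoned that the difluoromethyl group would lower the barrier. The forecaster thought that the new bond between C7 and C3 would cost energy because both carbons carry methyl groups, and that this cost should push the barrier back up. The forecaster expected a barrier somewhat above the simplest cases. The forecaster reasoned that replacing the carbon-carbon pi bond and the nitrone pi system by two new bonds would release energy. It expected the substituted centres of the product and the loss of conjugation to trim that gain.

Now for the calculation: here the level is ωB97M-V/def2-TZVP//B3LYP-D3(BJ)/def2-SVP in the gas phase, energies are told in electronic energy and a barrier is measured from the separated molecules, save where something else is named. The saddle point stands at a barrier of 18.9 kcal/mol above the separated molecules, in electronic energy at ωB97M-V/def2-TZVP//B3LYP-D3(BJ)/def2-SVP in the gas phase. On the height of this saddle point, the blind forecast of 18.0 kcal/mol for the barrier in electronic energy above the separated molecules at ωB97M-V/def2-TZVP//B3LYP-D3(BJ)/def2-SVP in the gas phase turned out 0.9 kcal/mol too low, which counts as a hit.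

That value is one of several for the same structure. Next comes a barrier of 21.1 kcal/mol above the separated molecules, in electronic energy with zero-point energy at ωB97M-V/def2-TZVP//B3LYP-D3(BJ)/def2-SVP in the gas phase. Enthalpy gives a barrier of 20.0 kcal/mol above the separated molecules, in enthalpy at ωB97M-V/def2-TZVP//B3LYP-D3(BJ)/def2-SVP in the gas phase.

The free energy of activation is the free energy of the saddle point minus that of the separated molecules in their standard state. For this quantity the calculation arrives at a barrier of 35.7 kcal/mol above the separated molecules, in free energy (harmonic, 1 atm) at ωB97M-V/def2-TZVP//B3LYP-D3(BJ)/def2-SVP in the gas phase. A different treatment of the low modes leaves a barrier of 35.6 kcal/mol above the separated molecules, in free energy (low modes after Grimme, 1 atm) at ωB97M-V/def2-TZVP//B3LYP-D3(BJ)/def2-SVP in the gas phase. Another standard state gives a barrier of 33.8 kcal/mol above the separated molecules, in free energy (harmonic, 1 M) at ωB97M-V/def2-TZVP//B3LYP-D3(BJ)/def2-SVP in the gas phase. Both changes at once yield a barrier of 33.8 kcal/mol above the separated molecules, in free energy (low modes after Grimme, 1 M) at ωB97M-V/def2-TZVP//B3LYP-D3(BJ)/def2-SVP in the gas phase.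

What remains is where the step leads. The path has a reaction energy of -20.9 kcal/mol between the minima at the two ends of the path, in electronic energy at ωB97M-V/def2-TZVP//B3LYP-D3(BJ)/def2-SVP in the gas phase. The geometry method gives a reaction energy of -14.9 kcal/mol between the minima at the two ends of the path, in electronic energy at B3LYP-D3(BJ)/def2-SVP in the gas phase. The two sides have a reaction energy of -32.1 kcal/mol between the separate, relaxed molecules of the two sides, in electronic energy at ωB97M-V/def2-TZVP//B3LYP-D3(BJ)/def2-SVP in the gas phase. The blind forecast of -24.0 kcal/mol for the reaction energy in electronic energy between the separate, relaxed molecules of the two sides at ωB97M-V/def2-TZVP//B3LYP-D3(BJ)/def2-SVP in the gas phase turned out 8.1 kcal/mol too high.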